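Let us read the molecule before we move anything. The reactant is `C[S@@:2](=[O:6])[CH2:4][CH:7]1CCCC1`. You have a sulfur atom, S2, that carries a methyl group, the oxygen O6 drawn with a double bond to it, and the methylene carbon C4. C4 is joined to C7, a member of a five-membered carbon ring, and C7 bears the single hydrogen H7. On the product side you find two molecules: `C[S:2][OH:6]`, in which the former H7 now sits on O6, and `C1CC[C:7](=[CH2:4])C1`, in which C4 is a methylene end on the ring.

What has to happen, then? H7-O6 forms. H7-C7 breaks. C4-S2 breaks as well, and this is what sets the two products apart. C7-C4, drawn single in the reactant, rises to a double bond, and S2-O6, drawn double, drops to a single bond.

That leaves you with questions the drawing alone cannot settle. Does the hydrogen leave one partner while it takes up the other, or one after the other? Where on the path does the transition state lie? How high is the barrier?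

Two conventions, and then we walk. On what a bond order means here: the bond orders are of Wiberg's kind, in the IAO basis. On the energies: barriers are counted from the minimum at the reactant end of the path; unless something else is named they are given in electronic energy, in the gas phase, at B3LYP-D3(BJ)/def2-SVP.

Start on the reactant side and keep your eye on three things: the distance from H7 to the oxygen, the bond that still holds H7 on the ring carbon, and the link from the methylene carbon to sulfur. In the calculation, 23% into the stretch of the path in which the bonds change, the electronic energy at B3LYP-D3(BJ)/def2-SVP in the gas phase stands at 10.0 kcal/mol above the minimum at the reactant end of the path; H7-O6 is 1.75 Å long (bond order 0.09), H7-C7 is 1.11 Å long (0.82), C4-S2 is 2.05 Å long (0.75).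

Now, where is the top? The computed path says that the transition state lies at 62% of the stretch of the path in which the bonds change. How high is it? The climb along this path comes out as a barrier of 23.4 kcal/mol in electronic energy above the minimum at the reactant end of the path at B3LYP-D3(BJ)/def2-SVP in the gas phase. Recomputed on the same geometries, the energy gives a barrier of 35.7 kcal/mol in electronic energy above the minimum at the reactant end of the path at ωB97M-V/def2-TZVP//B3LYP-D3(BJ)/def2-SVP in the gas phase. Keep both values in your notes, each with its own method beside it.

Step past the top and look at the same three contacts again. Ask yourself where the hydrogen belongs now, and what is left between the methylene carbon and sulfur. On the product side, 76% into the stretch of the path in which the bonds change, the electronic energy at B3LYP-D3(BJ)/def2-SVP in the gas phase stands at 15.0 kcal/mol above the minimum at the reactant end of the path; H7-O6 is 1.01 Å long (bond order 0.73), H7-C7 is 1.69 Å long (0.13), C4-S2 is 2.51 Å long (0.18).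

Compare the two points for yourself, bond by bond.

One question is still open, the one about the hydrogen and its two partners. Does it let go of carbon and take hold of oxygen in sequence? Followed through all its points, along the path H7-C7 and H7-O6 change together.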